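Student: When a paper quotes "the barrier" for this cycloaddition, which number is actually meant?

Let us start from the molecules. The first partner is `Fc1c(F)c(F)c([C:3]([CH:5]=[C:6]=[O:8])=[O:7])c(F)c1F`. In it C3 carries the pentafluorophenyl ring and the carbonyl oxygen O7, C5 is the single methine carbon next to it, and C6 is the ketene carbon with its terminal oxygen O8. The second partner is `C1C[C:10](=[O:1])C1`, a four-membered ring ketone whose carbonyl carbon C10 has two ring methylene groups as neighbours and bears O1. The product is `Fc1c(F)c(F)c([C:3]2=[CH:5][C:6](=[O:8])[O:1][C:10]3(CCC3)[O:7]2)c(F)c1F`. Reading from one side to the other, O7-C10 forms and C6-O1 forms. This gives a six-membered ring, and C10 is now shared with the cyclobutane ring as a spiro centre. Within the drawn structures, C3-C5 rises to a double bond, while O7-C3, C5-C6 and C10-O1 each drop to a single bond.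

That is one step with one saddle point. How high does it lie, and counted from where? To speak about energies at all we need a convention: energies are given in electronic energy at ωB97M-V/def2-TZVP//B3LYP-D3(BJ)/def2-SVP in the gas phase, unless something else is named, and a barrier is counted from the separated molecules. On that footing the calculation gives a barrier in electronic energy above the separated molecules at ωB97M-V/def2-TZVP//B3LYP-D3(BJ)/def2-SVP in the gas phase that comes to 1.3 kcal/mol.

Is that the only place from which the count can start? For the same saddle point the computed value is also a barrier in electronic energy above the complex of the two partners at ωB97M-V/def2-TZVP//B3LYP-D3(BJ)/def2-SVP in the gas phase that comes to 8.9 kcal/mol. How far apart do the two zeros lie at the level of the geometries themselves? There, counted from the complex of the two partners the barrier in electronic energy at B3LYP-D3(BJ)/def2-SVP in the gas phase is 10.5 kcal/mol higher than counted from the separated molecules. The depth of the complex is no sharp number here: in a double-zeta basis close partners borrow each other's basis functions, and that lowers both the complex and the transition state by a few kcal/mol against the separated molecules.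

Next comes the level of theory. What do other levels say on unchanged structures? Set side by side, with the saddle point and the minima on both sides kept as optimised at B3LYP-D3(BJ)/def2-SVP, the barrier in electronic energy above the separated molecules in the gas phase comes to -3.6 kcal/mol at B3LYP-D3(BJ)/def2-SVP, 1.8 kcal/mol at M06-2X/6-311+G(d,p), 2.4 kcal/mol at M06-2X/def2-TZVP, 3.8 kcal/mol at ωB97X-D/def2-TZVP and 1.3 kcal/mol at ωB97M-V/def2-TZVP. Taken as shifts against the geometry's own level, going from B3LYP-D3(BJ)/def2-SVP to M06-2X/6-311+G(d,p)//B3LYP-D3(BJ)/def2-SVP, in electronic energy in the gas phase, raises the barrier, counted from the separated molecules, by 5.4 kcal/mol. Likewise, going from B3LYP-D3(BJ)/def2-SVP to M06-2X/def2-TZVP//B3LYP-D3(BJ)/def2-SVP, in electronic energy in the gas phase, raises the barrier, counted from the separated molecules, by 6.0 kcal/mol, and going from B3LYP-D3(BJ)/def2-SVP to ωB97X-D/def2-TZVP//B3LYP-D3(BJ)/def2-SVP, in electronic energy in the gas phase, raises the barrier, counted from the separated molecules, by 7.4 kcal/mol.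

The medium remains. For toluene, going from the gas phase to a conductor-like polarizable continuum model of toluene at B3LYP-D3(BJ)/def2-SVP, in electronic energy, raises the barrier, counted from the separated molecules, by 1.9 kcal/mol, and going from the gas phase to the SMD (solvation model based on density) continuum model of toluene at B3LYP-D3(BJ)/def2-SVP, in electronic energy, raises the barrier, counted from the separated molecules, by 2.2 kcal/mol. For acetonitrile, going from the gas phase to a conductor-like polarizable continuum model of acetonitrile at B3LYP-D3(BJ)/def2-SVP, in electronic energy, raises the barrier, counted from the separated molecules, by 3.5 kcal/mol, and going from the gas phase to the SMD (solvation model based on density) continuum model of acetonitrile at B3LYP-D3(BJ)/def2-SVP, in electronic energy, raises the barrier, counted from the separated molecules, by 3.1 kcal/mol.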